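In `C[C:7]1=[C:9](c2ccncc2)[CH2:6][S:3](=O)(=O)[CH2:2]1` a methyl group sits on C7 and a six-membered ring with one nitrogen sits on C9, joined through the ring carbon opposite its nitrogen. C7 and C9 share the one double bond of the five-membered ring. Beside that double bond stand two methylene groups, C2 on C7 and C6 on C9. Both methylene carbons are bonded to S3, which also carries two doubly bonded oxygens.

What does the reaction make of this ring? It is drawn as `C[C:7]1=[C:9](c2ccncc2)[CH2:6][S:3](=O)(=O)[CH2:2]1>>C[C:7]([C:9](c1ccncc1)=[CH2:6])=[CH2:2].O=[S:3]=O`. The sulfur leaves with both its oxygens as sulfur dioxide, `O=S=O`, and the four former ring carbons remain in the open diene `C=C(C)C(=C)c1ccncc1`.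

Which bonds change? S3 is bonded to two carbons in the reactant and to none in the products, so C6-S3 breaks and C2-S3 breaks. No link forms between atoms that were apart: C2, C7, C9 and C6 stand in the same chain on both sides of the arrow. The change in that chain lies in the bond orders. C6-C9 rises to a double bond, C7-C2 rises to a double bond, and C9-C7 drops to a single bond.

What stays as it was? The methyl group remains on C7 and the nitrogen ring remains on C9. No hydrogen changes its place, so C2 and C6 keep two hydrogens each and become the methylene ends of the diene. The nitrogen ring holds none of the bonds that change.

Are the two ends of the chain alike? They are different. C6 is bonded to the carbon that bears the nitrogen ring, and C2 is bonded to the carbon that bears the methyl group. The two carbon-sulfur bonds are therefore different bonds, and the inner carbons of the diene, C7 and C9, carry different groups.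

How high is the barrier to this loss of sulfur dioxide?

No structure was relaxed in a solvent: each number there rests on single points at the gas-phase geometries and is set against the gas phase; energies are electronic, at B3LYP-D3(BJ)/def2-SVP, the barrier counted from the minimum at the reactant end of the path; 0.5 kcal/mol or less counts as about the same. The calculation gives the step a barrier of 20.5 kcal/mol in the gas phase.

The conductor-like model raises the barrier by 2.4 kcal/mol in acetonitrile and raises it by 1.4 kcal/mol in toluene. SMD raises the barrier by 2.7 kcal/mol in acetonitrile and raises it by 1.6 kcal/mol in toluene. For each solvent the two continuum models, the conductor-like one and SMD, give barriers within 0.5 kcal/mol of each other.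

By charge is meant the IAO charge. The labelled atoms as drawn are the methylene carbons C2 and C6, the sulfur S3 and the doubly bonded carbons C7 and C9; at them C6-S3 and C2-S3 break, C6-C9 and C7-C2 each rise to a double bond, and C9-C7 drops to a single bond. The labelled atoms bear 0.62 e less charge, whatever its sign, at the transition state than at the reactant end of the path. Take the 7,221 steps computed alike whose labelled atoms bear over 0.10 e less charge, signs aside, at the transition state: in every 100 of them acetonitrile in the conductor-like model lowers the barrier in 31, leaves it about the same in 37 and raises it in 32; this step is among the 32 with the higher barrier; in SMD acetonitrile raises this step's barrier. On the same geometries the more reliable ωB97M-V/def2-TZVP gives this step a gas-phase barrier of 35.0 kcal/mol.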